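As drawn, a hydrogen sits on each end of the first reactant, and one alkyne carbon of the second reactant bears a methylene group: `[CH:5]#[N+:2][NH-:1].CC(=O)c1ccc(C[C:3]#[CH:8])cc1>>CC(=O)c1ccc(C[c:3]2[nH:1][n:2][cH:5][cH:8]2)cc1`. The step drawn here, read from left to right, is a 1,3-dipolar cycloaddition of a nitrile imine to an alkyne. In the nitrile imine `[CH:5]#[N+:2][NH-:1]`, C5 bears one hydrogen and is joined to N2 by a triple bond. N2 carries a positive formal charge and no hydrogen; it is singly bonded to N1, which carries a negative formal charge and one hydrogen. The alkyne `[CH:8]#[C:3]Cc1ccc(C(C)=O)cc1` has a triple bond between C3 and C8. C8 is the terminal carbon and bears one hydrogen. C3 bears the methylene group, which links it to a benzene ring, and an acetyl group stands on that ring opposite the methylene group. Two bonds form: C5-C8 joins the carbon end of the nitrile imine to the terminal alkyne carbon, and N1-C3 joins its nitrogen end to the alkyne carbon that bears the methylene group. The product `CC(=O)c1ccc(C[c:3]2[cH:8][cH:5][n:2][nH:1]2)cc1` holds a new five-membered ring of C3, N1, N2, C5 and C8, drawn with no formal charges; in it C5-N2 and C8-C3 are double bonds, N1 bears a hydrogen, and C3 bears the methylene group. Geometries from B3LYP-D3(BJ)/def2-SVP; on them electronic energies in the gas phase, barriers from the complex of the two partners. 10.8 kcal/mol at B3LYP-D3(BJ)/def2-SVP, 11.6 kcal/mol at B3LYP-D3(BJ)/def2-TZVP: this step's barrier moves by +0.8 kcal/mol between the two. In its class 121 steps are computed alike, median move +0.8 kcal/mol; between 0.0 kcal/mol and +1.2 kcal/mol fall eight of ten moves: this step lies inside that span. What carries over to a next step computed alike is the barrier at B3LYP-D3(BJ)/def2-SVP plus the class's median, with an allowance of 0.8 kcal/mol, as an estimate of the barrier at B3LYP-D3(BJ)/def2-TZVP: in the class itself that held for eight of ten or more of the steps. By themselves this step's two barriers differ by 0.8 kcal/mol; the class's median added gives a sum of 11.6 kcal/mol, 0.0 kcal/mol away: within the allowance. This step is one of the 121 steps counted.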